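One drawn reaction lay before the forecaster: `Br/[CH:5]=[CH:7]/[CH:8]=[CH2:4].C/[CH:1]=[CH:2]/C=O>>C[C@@H:1]1[C@H:5](Br)[CH:7]=[CH:8][CH2:4][C@H:2]1C=O`. The forecaster thought the aldehyde group should make the enal electron-poor and the diene electron-rich. As drawn, from left to right, this step is a Diels-Alder reaction. Partner A is `[CH2:4]=[CH:8]/[CH:7]=[CH:5]/Br`, which bears C4, C5, C7 and C8, and partner B is `C/[CH:1]=[CH:2]/C=O`, which bears C1 and C2.

What can be read off the drawing without any calculation? C4 is a methylene end, bromine stands on C5, the methyl group stands on C1 and the formyl group stands on C2. The new bonds are C4-C2 and C5-C1, and they close a six-membered ring that also holds C7 and C8. In the drawn product C8-C7 rises to a double bond, while C4-C8, C7-C5 and C2-C1 each drop to a single bond.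

What has to be known beyond the drawing? Three things: how high the barrier is, how long the two new bonds are at the transition state, and where that point lies between the two ends of the path.

The forecaster reasoned that bromine at C5 should make C4 the most nucleophilic carbon of the diene. It reasoned that C1 should be the most electrophilic carbon of the enal. The forecaster concluded that joining C4 to C2 and C5 to C1 would be a mismatch and would raise the barrier. The forecaster argued that the methyl group should also reduce the reactivity of the enal and push the barrier up further. The forecaster reasoned that bromine and the methyl group would get in each other's way at C5-C1. It expected that bond to be the longer of the two and C4-C2 to form more tightly. The forecaster pictured a transition state midway between reactants and product.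

How long, then, are the two new bonds at the saddle point? The optimised structure has C4-C2 measuring 2.39 Å at the transition state. The forecast of 2.20 Å for C4-C2 came out 0.19 Å too short. And the other new bond? The same structure has C5-C1 measuring 2.11 Å. The forecast of 2.35 Å for C5-C1 came out 0.24 Å too long.

What do these bonds measure once the ring is closed? The path ends with C4-C2 measuring 1.54 Å at the product end of the path and C5-C1 measuring 1.54 Å.

Lengths alone leave open how much bonding exists at the saddle point, and a second measure is needed. For that measure, charges are IAO charges and bond orders are Wiberg bond orders in the IAO basis, at B3LYP-D3(BJ)/def2-SVP. The saddle point carries a C4-C2 bond order of 0.30 at the transition state and a C5-C1 bond order of 0.43. C4-C2 has covered 30% of the way to its product bond order, and C5-C1 has covered 42% of the way to its product bond order.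

What of the bonds that were already there? The diene carbons show a C8-C7 bond order of 1.38 and a C4-C8 bond order of 1.53. Beside them stand a C7-C5 bond order of 1.42 and a C2-C1 bond order of 1.39.

Where does the saddle point lie between the two ends? On average the two forming bonds stand at 36% of their change in bond order. The blind forecast that the transition state would be central does not hold: this is an early transition state.

Does anything stand on the way to the product? The path has a single stage.

What remains is the cost of reaching this point. Here the level is ωB97M-V/def2-TZVP//B3LYP-D3(BJ)/def2-SVP in the gas phase, energies are told in electronic energy and a barrier is measured from the separated molecules, save where something else is named. What do the two molecules pay to take their saddle-point shapes, and what do they get back? The 20.3 kcal/mol of electronic energy to distort partner A, the 12.9 kcal/mol of electronic energy to distort partner B and the electronic interaction energy of -21.1 kcal/mol between them add up to the barrier of 12.1 kcal/mol in electronic energy above the separated molecules at B3LYP-D3(BJ)/def2-SVP in the gas phase.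

How do the two ends of the path compare? The calculation arrives at a reaction energy of -43.8 kcal/mol in electronic energy between the separate, relaxed molecules of the two sides at ωB97M-V/def2-TZVP//B3LYP-D3(BJ)/def2-SVP in the gas phase.

The climb itself comes to a barrier of 18.8 kcal/mol in electronic energy above the separated molecules at ωB97M-V/def2-TZVP//B3LYP-D3(BJ)/def2-SVP in the gas phase. The blind forecast of 24.0 kcal/mol for the barrier in electronic energy above the separated molecules at ωB97M-V/def2-TZVP//B3LYP-D3(BJ)/def2-SVP in the gas phase came out 5.2 kcal/mol too high.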